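`CCOC(=O)/[CH:3]=[CH:7]/[CH2:9][N:5]=[N+:1]=[N-:4]`

Two bonds concern us on the board, N4-C3 and N5-C9, in `CCOC(=O)/[CH:3]=[CH:7]/[CH2:9][N:5]=[N+:1]=[N-:4]>>CCOC(=O)[C@H:3]([CH:7]=[CH2:9])[N:4]=[N+:1]=[N-:5]`. N4-C3 forms, and N5-C9 breaks. As drawn, from left to right, this step is a [3,3]-sigmatropic shift of an allylic azide (Winstein rearrangement).

Let us walk along the chain. C3 carries the ester group and is joined to C7, and C7 is joined to C9, the methylene end that holds N5. N1 stands between N5 and N4, and N4 is the terminal nitrogen, which has to reach C3. In the drawing, C7-C3 drops to a single bond and C9-C7 rises to a double bond.

What does the saddle point look like? The optimised structure has N4-C3 at 2.08 Å and N5-C9 at 2.17 Å at the transition state. For scale, the two ends of the path hold N5-C9 at 1.48 Å at the reactant end of the path and N4-C3 at 1.49 Å at the product end of the path.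

We need a measure of progress, and here the bond orders are of Wiberg's kind, in the IAO basis and the charges are IAO charges, at B3LYP-D3(BJ)/def2-SVP. How far has each of our two bonds come? The saddle point carries an N4-C3 bond order of 0.38 at the transition state and an N5-C9 bond order of 0.32. N4-C3 stands at 40% of its change in bond order, and N5-C9 stands at 67% of its change in bond order. At the transition state, N4-C3 is less advanced than N5-C9. Where, then, does the saddle point lie between the two ends? On average the two forming and breaking bonds stand at 54% of their change in bond order at the transition state, and the transition state is central. The path has a single stage.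

And the nitrogen chain, N1-N4 and N5-N1? Here we find an N1-N4 bond order of 1.87 at the transition state and an N5-N1 bond order of 1.94.

What happens to the charge on the two atoms of the new bond on the way to the saddle point? For C3 we have C3 with a charge of -0.19 e at the reactant end of the path and C3 with a charge of -0.09 e at the transition state. Beside that stand N4 with a charge of -0.18 e at the reactant end of the path and N4 with a charge of -0.29 e at the transition state.

Now, how high is the climb? Energies are given in electronic energy at ωB97M-V/def2-TZVP//B3LYP-D3(BJ)/def2-SVP in the gas phase, unless something else is named, and a barrier is counted from the reactant at its lowest located minimum. The calculation gives a barrier in electronic energy above the reactant at its lowest located minimum at ωB97M-V/def2-TZVP//B3LYP-D3(BJ)/def2-SVP in the gas phase that comes to 29.7 kcal/mol. Does a polar continuum around the molecule change the picture? Going from the gas phase to the SMD (solvation model based on density) continuum model of acetonitrile at B3LYP-D3(BJ)/def2-SVP, in electronic energy, moves the barrier, counted from the reactant at its lowest located minimum, by 0.7 kcal/mol, which counts as about the same.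

Where does the step end? We arrive at a reaction energy of 3.7 kcal/mol in electronic energy between the separate, relaxed molecules of the two sides at ωB97M-V/def2-TZVP//B3LYP-D3(BJ)/def2-SVP in the gas phase.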